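How close can somebody come to this transition state with only the drawn structures to go on?

Start with what the forecaster could see, and what it could not. It had the structures, the bonds that change, the level, the medium and the question asked; it saw no number of the calculation. The step as drawn is `C[Si](C)(C)[C:7]1=[CH:5]C[CH:1]=[CH:6]1.FC[CH:3]=[O:4]>>C[Si](C)(C)[C:7]1=[CH:6][C@H:1]2C[C@@H:5]1[C@@H:3](CF)[O:4]2`. The step drawn here, read from left to right, is a hetero-Diels-Alder reaction of a diene with a heterodienophile. Partner A is `C[Si](C)(C)[C:7]1=[CH:5]C[CH:1]=[CH:6]1`, which bears C1, C5, C6 and C7, and partner B is `[O:4]=[CH:3]CF`, which bears C3 and O4.

Read the structures slowly. The five-membered ring of partner A carries the trimethylsilyl group on C7, and its diene runs from C5 through C7 and C6 to C1. Two bonds form, C5-C3 and C1-O4, and C3 keeps its fluoromethyl group. C7-C6 rises to a double bond, while C5-C7, C6-C1 and C3-O4 each drop to a single bond.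

Here is how the forecast went. The forecaster thought the fluoromethyl group on C3 would make the aldehyde a somewhat better acceptor. It judged the aldehyde still too weak an acceptor to make the step easy. The forecaster reasoned that the intrinsic difficulty of a carbonyl cycloaddition would govern the barrier. From there the forecaster guessed a height for that barrier. The forecaster reasoned that C5-C3 would run ahead because it would draw on the electrophilic carbonyl carbon. It reasoned that C1-O4 would lag, mistaking the oxygen for the less nucleophilic side, when it is the more nucleophilic and less electrophilic end of a carbonyl group. The forecaster guessed a length for each bond on these lines, with C1-O4 the more stretched of the two. The forecaster concluded that the transition state would be central, since the forming bonds should still be fairly long and the ring only partly assembled.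

Let us turn to the calculation. The saddle point it locates has a single imaginary frequency of 510i cm-1. Its reacting atoms form a ring of six atoms, in the endo arrangement.

Take the carbon-carbon bond. The optimised structure has C5-C3 at 1.96 Å at the transition state. The forecast of 2.02 Å for C5-C3 proved 0.06 Å too long, which counts as a hit. The closed ring then has C5-C3 at 1.56 Å at the product end of the path.

The carbon-oxygen bond comes next, and the saddle point has C1-O4 at 2.11 Å at the transition state. The forecast of 2.30 Å for C1-O4 proved 0.19 Å too long. The closed ring then has C1-O4 at 1.46 Å at the product end of the path.

What about how far each bond has come? Here the bond orders are of Wiberg's kind, in the IAO basis and the charges are IAO charges, at B3LYP-D3(BJ)/def2-SVP. The forming bonds show a C5-C3 bond order of 0.51 at the transition state and a C1-O4 bond order of 0.31. The old diene skeleton shows a C7-C6 bond order of 1.42, a C5-C7 bond order of 1.31 and a C6-C1 bond order of 1.44. The carbonyl group shows a C3-O4 bond order of 1.40. C5-C3 stands at 53% of its change in bond order, and C1-O4 stands at 34% of its change in bond order. The two forming bonds have made 43% of their change in bond order on average. The pair of forming bonds has a synchronicity of 0.78 at the transition state. C5-C3 makes up 73% of the stretching of the two forming bonds in the imaginary mode, and C1-O4 makes up 27% of the stretching of the two forming bonds in the imaginary mode.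

That brings us to the position of the saddle point on the path. The blind forecast that the transition state would be central holds: the saddle point is central. Along the path the bonds change in one stage.

The frontier orbitals are worth a look before any energy. The gap from the HOMO of partner A to the LUMO of partner B at B3LYP-D3(BJ)/def2-SVP, 4.7 eV, is smaller than the gap from the HOMO of partner B to the LUMO of partner A at B3LYP-D3(BJ)/def2-SVP, 6.8 eV.

Energies can now enter. The level is ωB97M-V/def2-TZVP//B3LYP-D3(BJ)/def2-SVP in the gas phase, the energies are given in electronic energy and a barrier is counted from the separated molecules, unless something else is named. The calculation assigns the whole step a -16.7 kcal/mol reaction energy in electronic energy between the separate, relaxed molecules of the two sides at ωB97M-V/def2-TZVP//B3LYP-D3(BJ)/def2-SVP in the gas phase.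

The cost of reaching the saddle point splits into two distortions and one interaction. The 21.9 kcal/mol of electronic energy to distort partner A, the 16.2 kcal/mol of electronic energy to distort partner B and the electronic interaction energy of -29.0 kcal/mol between them add up to the barrier of 9.1 kcal/mol in electronic energy above the separated molecules at B3LYP-D3(BJ)/def2-SVP in the gas phase.

Next, the surrounding medium. Going from the gas phase to the SMD (solvation model based on density) continuum model of acetonitrile at B3LYP-D3(BJ)/def2-SVP, in electronic energy, raises the barrier, counted from the separated molecules, by 2.0 kcal/mol. Going from the gas phase to the SMD (solvation model based on density) continuum model of toluene at B3LYP-D3(BJ)/def2-SVP, in electronic energy, raises the barrier, counted from the separated molecules, by 1.5 kcal/mol.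

Last comes the barrier itself, across the levels. Keeping the structures of the saddle point and of the minima on both sides as B3LYP-D3(BJ)/def2-SVP gave them, the barrier in electronic energy above the separated molecules in the gas phase is 9.1 kcal/mol at B3LYP-D3(BJ)/def2-SVP, 7.9 kcal/mol at B3LYP-D3(BJ)/6-31G(d), 10.2 kcal/mol at M06-2X/6-31G(d), 15.7 kcal/mol at M06-2X/def2-TZVP and 15.2 kcal/mol at ωB97M-V/def2-TZVP. The blind forecast of 23.0 kcal/mol for the barrier in electronic energy above the separated molecules at ωB97M-V/def2-TZVP//B3LYP-D3(BJ)/def2-SVP in the gas phase proved 7.8 kcal/mol too high.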